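How much does the barrier of this aryl shift depend on the level of theory I choose?

Let us start with the drawing, because the structures set the question: `COc1ccc([C:1](=[S:8])[O:7][c:6]2ccccc2)cc1>>COc1ccc([C:1]([S:8][c:6]2ccccc2)=[O:7])cc1`. On the left, C1 carries a benzene ring with a methoxy group, a double bond to S8 and a single bond to O7. O7 is also bonded to C6, a carbon of an unsubstituted phenyl ring. On the right, that same phenyl ring hangs from S8 through C6, and S8 remains attached to C1. Reading across, C6-S8 forms and C6-O7 breaks. O7-C1 rises to a double bond, and C1-S8 drops to a single bond.

The step drawn here, read from left to right, is a 1,3 shift of an aryl group from oxygen to sulfur in O-aryl thiono compounds.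

The saddle point and the minima on both sides were optimised at B3LYP-D3(BJ)/def2-SVP, and each of the other levels is a single point on those structures. That leaves three open questions. How high is the saddle point at the level of the optimisation? What does each other level give for it? How far does each of those values lie from the first one?

Unless something else is named, barriers are counted from the reactant at its lowest located minimum and given in electronic energy, in the gas phase, at B3LYP-D3(BJ)/def2-SVP. For the saddle point of this shift, the calculation gives a barrier of 41.5 kcal/mol in electronic energy above the reactant at its lowest located minimum at B3LYP-D3(BJ)/def2-SVP in the gas phase. Swapping the basis set alone yields a barrier of 40.9 kcal/mol in electronic energy above the reactant at its lowest located minimum at B3LYP-D3(BJ)/6-31G(d)//B3LYP-D3(BJ)/def2-SVP in the gas phase. A second functional on that same basis set brings a barrier of 46.9 kcal/mol in electronic energy above the reactant at its lowest located minimum at M06-2X/6-31G(d)//B3LYP-D3(BJ)/def2-SVP in the gas phase. A third functional, placed on the basis set of the optimisation, yields a barrier of 45.6 kcal/mol in electronic energy above the reactant at its lowest located minimum at ωB97X-D/def2-SVP//B3LYP-D3(BJ)/def2-SVP in the gas phase. That third functional with a third basis set delivers a barrier of 43.3 kcal/mol in electronic energy above the reactant at its lowest located minimum at ωB97X-D/def2-TZVP//B3LYP-D3(BJ)/def2-SVP in the gas phase.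

Now the far end of the step, where the thioester-like product stands against the reactant. At the level of the optimisation there is a reaction energy that comes to -9.1 kcal/mol in electronic energy between the reactant and the product, each at its lowest located minimum at B3LYP-D3(BJ)/def2-SVP in the gas phase. The basis-set swap brings a reaction energy that comes to -8.8 kcal/mol in electronic energy between the reactant and the product, each at its lowest located minimum at B3LYP-D3(BJ)/6-31G(d)//B3LYP-D3(BJ)/def2-SVP in the gas phase, and the second functional brings a reaction energy that comes to -7.4 kcal/mol in electronic energy between the reactant and the product, each at its lowest located minimum at M06-2X/6-31G(d)//B3LYP-D3(BJ)/def2-SVP in the gas phase. The third functional yields a reaction energy that comes to -8.9 kcal/mol in electronic energy between the reactant and the product, each at its lowest located minimum at ωB97X-D/def2-SVP//B3LYP-D3(BJ)/def2-SVP in the gas phase on the first basis set and a reaction energy that comes to -11.3 kcal/mol in electronic energy between the reactant and the product, each at its lowest located minimum at ωB97X-D/def2-TZVP//B3LYP-D3(BJ)/def2-SVP in the gas phase on the third.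

That leaves your question in its exact form: how far is each barrier from the one at the level of the optimisation? Take the basis-set swap to begin with: set against B3LYP-D3(BJ)/def2-SVP, B3LYP-D3(BJ)/6-31G(d)//B3LYP-D3(BJ)/def2-SVP moves the barrier, counted from the reactant at its lowest located minimum, by 0.6 kcal/mol: the two values count as about the same; both barriers are in electronic energy in the gas phase. For the second functional, set against B3LYP-D3(BJ)/def2-SVP, M06-2X/6-31G(d)//B3LYP-D3(BJ)/def2-SVP raises the barrier, counted from the reactant at its lowest located minimum, by 5.4 kcal/mol; both barriers are in electronic energy in the gas phase. For the third functional on the basis set of the optimisation, set against B3LYP-D3(BJ)/def2-SVP, ωB97X-D/def2-SVP//B3LYP-D3(BJ)/def2-SVP raises the barrier, counted from the reactant at its lowest located minimum, by 4.1 kcal/mol; both barriers are in electronic energy in the gas phase. And for that third functional on the third basis set, set against B3LYP-D3(BJ)/def2-SVP, ωB97X-D/def2-TZVP//B3LYP-D3(BJ)/def2-SVP raises the barrier, counted from the reactant at its lowest located minimum, by 1.8 kcal/mol; both barriers are in electronic energy in the gas phase.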